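What has to be known before anything can be said of this step? Look at the structures: `[c:4]1(c(c(c2c([nH:3]1)cccc2)O)C(/C=C/c1ccc(c(OC)c1)OC)=O)=[O:8].C[OH:9]>>COc1ccc(/C=C/C(c2[c:4]([OH:8])[n:3]c3c(c2O)cccc3)=O)cc1OC.C[OH:9]`. The forecaster was shown the drawings, the bonds that change, the method and the questions, and no number.

The forecaster thought of the methanol as a relay set across the amide unit of the substrate. The forecaster pictured O9 taking H3 from N3 and handing H9 to O8 in one concerted event. It expected no ions to separate.

What would such a step have to pay for? The forecaster reasoned that the relay would let both hydrogen transfers approach a straight line. It expected charge separation at the transition state to cost energy with nothing around to stabilize it. The forecaster thought the acyl and hydroxyl groups should draw electron density from O8 and make it a slightly poorer proton acceptor, but was probably mistaken about the hydroxyl, which is a π donor conjugated with the amide carbonyl. The forecaster judged that such withdrawal would raise the barrier a little.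

And where should the two protons sit at the saddle point? The forecaster judged that the reactant would keep an advantage in its amide unit and carbonyl that the product would only partly regain. It expected an uphill step and a fairly late transition state. The forecaster thought of the nitrogen in the product as a good base. Both protons should be caught in flight. H3 should be roughly shared, and H9 should lie a little beyond the middle of its transfer toward O8.

Each of these claims needs a number, and the step itself needs a plain description. What happens here is a proton shift from a nitrogen to the oxygen of the carbonyl group beside it, with methanol carrying the proton.

A neural network potential named OrbMol v2 supplied both energies and geometries. The potential imitates ωB97M-V with def2-TZVPD. A small network trained on like steps at the potential's target DFT level corrected each electronic energy. The zero is the complex of both partners, in gas-phase electronic energy.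

How far apart do the two sides lie? This step carries an energy change of 3.2 kcal/mol from one end of the path to the other, the products staying together as one complex.

How high is the saddle point? The calculation yields a barrier of 15.5 kcal/mol. The blind guess of 18.0 kcal/mol for the barrier ended up 2.5 kcal/mol too high. A single conformer and arrangement of the partners was followed, and a lower one may exist.

Next, what must be known about the two bonds that form? Their reference values lie in the product, with an O8-H9 distance of 0.99 Å at the path's end and an H3-O9 distance of 0.98 Å at the product end of the path. O8-H9 in the transition structure, 1.22 Å, and H3-O9, 1.23 Å, are about the same.

Lengths alone leave open how each hydrogen is shared, so bond orders are needed too. Bond orders are Wiberg values, by GFN2-xTB. On the forming side, the saddle point shows O8-H9 with a bond order of 0.41 at the saddle point and H3-O9 with a bond order of 0.43. On the breaking side, the optimised structure has N3-H3 with a bond order of 0.44 and H9-O9 with a bond order of 0.42. The carbonyl group of the substrate appears there as C4-O8 with a bond order of 1.36.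

What of the two breaking bonds, measured in ångström? In the reactant, the nitrogen holds its hydrogen with N3-H3 at 1.02 Å at the reactant end of the path. The saddle point has an N3-H3 separation of 1.27 Å. The forecast of 1.30 Å for N3-H3 came out 0.03 Å too long.

That leaves the methanol. In the reactant, its oxygen holds H9 with H9-O9 measuring 0.98 Å at the start of the path. The saddle point has H9-O9 at 1.21 Å. The forecast of 1.25 Å for H9-O9 came out 0.04 Å too long. The electronic energies contain no zero-point energy, and a hydrogen moves in this step.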